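As drawn, `CNc1c(c2[n:4]ccc(-c3ccccc3)n2n1)C(N)=O.[CH3:5][Cl:3]>>c1cccc(c1)-c1n2nc(NC)c(c2[n+:4](cc1)[CH3:5])C(=O)N.[Cl-:3]` brings together two reactants. The substrate is a fused bicycle, a five-membered and a six-membered ring sharing one nitrogen and one carbon. N4 lies in the ring that carries the phenyl group; it bears no hydrogen and no substituent, and it is bonded to the shared carbon and to an unsubstituted ring carbon. The shared carbon is bonded to the ring carbon that carries the primary amide group, and the neighbouring ring carbon carries the methylamino group. The phenyl group itself stands on the ring carbon bonded to the shared nitrogen. In the chloromethane, C5 bears three hydrogens and Cl3. In the product, N4 bears C5 and a formal positive charge, and Cl3 stands alone as chloride. Between the two sides, the new bond N4-C5 forms and C5-Cl3 breaks.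

The drawing shows a displacement of halide from an alkyl halide by a pyridine-type ring nitrogen.

How high is the barrier of this step? In which kind of energy is that height quoted, and from which zero is it counted?

Throughout, counting starts at the isolated molecules, with gas-phase electronic energy, except where stated. A neural network potential named OrbMol v2 gave both geometries and energies. For this step the calculation arrives at a 39.9 kcal/mol barrier above the separate molecules, in electronic energy. A single initial conformer underlies the barrier.

What becomes of that figure once the vibrations enter? In the treatment of low modes after Grimme, the entropy of each vibration lies between that of a harmonic oscillator and that of a free rotor, closer to the rotor the softer the vibration, while zero-point energy and enthalpy stay harmonic. In free energy the same saddle point presents a 52.8 kcal/mol barrier above the separate molecules, in free energy (Grimme's treatment of low modes, 298 K, 1 atm). On the scale of free energy, the barrier from the separate molecules is 12.9 kcal/mol higher than in electronic energy.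

The remaining question concerns the zero. From where is the barrier counted? Two reactants allow two zeros, and the saddle point is the same for both. Back in electronic energy, the second zero gives a 42.3 kcal/mol barrier above the complex of the two partners, in electronic energy. From the complex of both partners the electronic barrier is 2.4 kcal/mol higher than from the isolated molecules. In free energy, the second zero gives a 45.3 kcal/mol barrier above the complex of the two partners, in free energy. The potential aims to copy ωB97M-V in def2-TZVPD.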